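The bonds to make and break stand in `O=[N+]([O-])c1cccc(-[c:10]2[n:1][n:11][cH:7][n:3][n:8]2)c1.C[C:5]#[CH:9]>>C[C:5]1=[CH:9][C@:10]2(c3cccc([N+](=O)[O-])c3)[N:1]=[N:11][C@H:7]1[N:3]=[N:8]2`: the drawing makes C10-C9 and C7-C5.

As drawn, from left to right, this step is a Diels-Alder reaction of an azine with an alkyne.

What are the two molecules on the left? The first is a tetrazine, a six-membered ring that runs C10, N1, N11, C7, N3, N8, with four nitrogens and two carbons. C10 carries a phenyl ring with a nitro group meta to the bond that links the two rings, and C7 carries a hydrogen. The second molecule is propyne, with a methyl group on C5 and a hydrogen on C9.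

Which atom joins which? C9, the alkyne carbon with the hydrogen, bonds to C10, the ring carbon with the nitrophenyl group. C5, the alkyne carbon with the methyl group, bonds to C7, the ring carbon with the hydrogen.

What is the molecule on the right? It is one bicyclic adduct with C10 and C7 as bridgeheads, linked by three two-atom bridges: N1 and N11, N8 and N3, C9 and C5. Each bridgehead carries four single bonds and is drawn with a defined configuration.

What happens to the bonds already present? The drawing breaks no link between two atoms, and the change lies in their orders. C9-C5, triple in propyne, is a double bond in the adduct. N1-N11 and N8-N3 each rise to a double bond. C10-N1, C10-N8, N11-C7 and N3-C7 each drop to a single bond.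

Both levels are run on one set of geometries, from B3LYP-D3(BJ)/def2-SVP; the comparison is of electronic energies in the gas phase; reaction energies are differences between the separate, relaxed molecules of the two sides.

The reaction energy of this step is -35.6 kcal/mol at B3LYP-D3(BJ)/def2-SVP, -32.0 kcal/mol at B3LYP-D3(BJ)/def2-TZVP: the reaction energy shifts by +3.6 kcal/mol.

For this class (182 counted steps), the shift has its median at +5.2 kcal/mol; +4.1 kcal/mol to +6.1 kcal/mol holds eight of ten; this step, one of those counted, lies under that span.

As to a further step of the class, the estimate of the reaction energy at B3LYP-D3(BJ)/def2-TZVP is the value at B3LYP-D3(BJ)/def2-SVP plus 5.2 kcal/mol, with a margin of 1.1 kcal/mol (how far that span reaches from its median); that margin is on the change of level alone.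

For this step the rule yields -35.6 kcal/mol plus 5.2 kcal/mol, that is -30.4 kcal/mol; the value computed at B3LYP-D3(BJ)/def2-TZVP is -32.0 kcal/mol, a gap of 1.6 kcal/mol, outside the margin; without the median shift the two values lie 3.6 kcal/mol apart.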